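Student: What happens to the acetyl group in this aryl ketone, and how high is the barrier to it?

Tutor: Begin with the drawing itself, `Cc1ccc([C:4](/[CH:8]=[CH:3]\[O:1][C:2](C)=O)=[O:5])cc1>>Cc1ccc(/[C:4](=[CH:8]/[CH:3]=[O:1])[O:5][C:2](C)=O)cc1`. On the left, C4 is a ketone carbon: it carries the para-methylphenyl ring, a double bond to O5, and the alkene carbon C8. Next to it, C8 is double-bonded to C3, and each of these two carbons bears one hydrogen. C3 carries O1, and O1 is the single-bonded oxygen of an ester group, whose carbonyl carbon C2 also holds a methyl group and its own doubly bonded oxygen. As drawn, the double bond C8-C3 has C4 and O1 on the same side. Walk along the chain from one oxygen to the other: O1, C3, C8, C4, O5. That is five atoms, with the acetyl group on one end and a ketone oxygen on the other.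

Now the right-hand side. The acetyl group stands on O5, and O1 is the oxygen of an aldehyde at C3. C4 still carries the ring, and it now has a double bond to C8, with O5 and C3 on the same side of that bond. So the acetyl group has moved from one end of the chain to the other, and nothing has joined or left the molecule: reactant and product are isomers. The para-methylphenyl ring and the methyl and carbonyl oxygen of the acetyl group keep their bonds.

Now read off the changes. O5-C2 forms and O1-C2 breaks. Along the chain the double bonds swap places: C4-C8 rises to a double bond, C3-O1 rises to a double bond, O5-C4 drops to a single bond and C8-C3 drops to a single bond. Between these two structures the calculation locates a saddle point, and its height is what you asked about.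

Each number in a solvent rests on single points at the gas-phase geometries, in electronic energy at B3LYP-D3(BJ)/def2-SVP, and is set against the gas phase; the barrier is counted from the minimum at the reactant end of the path; up to 0.5 kcal/mol counts as about the same. The calculation gives this acetyl transfer a barrier of 11.9 kcal/mol in the gas phase. Acetonitrile raises the barrier by 0.5 kcal/mol in the conductor-like model and raises it by 0.1 kcal/mol in SMD: both count as about the same as in the gas phase. Toluene raises the barrier by 0.3 kcal/mol in the conductor-like model and lowers it by 0.1 kcal/mol in SMD: both count as about the same as in the gas phase. Acetonitrile and toluene leave the barrier about where the other does, 0.2 kcal/mol apart, both in the conductor-like model. By charge is meant the IAO charge. The labelled atoms as drawn are the acetyl carbon C2, the two oxygens O1 and O5 that it leaves and reaches, and the chain carbons C3, C8 and C4 between them, and the bonds that change at them are O5-C2, O1-C2, C4-C8, C3-O1, O5-C4 and C8-C3. The labelled atoms bear 0.14 e more charge, whatever its sign, at the transition state than at the reactant end of the path. In every 100 steps computed alike whose labelled atoms bear over 0.10 e more charge, signs aside, at the transition state, acetonitrile in the conductor-like model lowers the barrier in 62, raises it in 17 and leaves it about the same in 21: this step belongs to the 21 with about the same barrier; in SMD acetonitrile leaves this step's barrier about the same.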